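`C[C:7](=[O:6])[SiH2:5]c1ccc(F)cc1`

Si5-O6 is the new bond and Si5-C7 the bond that breaks in `C[C:7](=[O:6])[SiH2:5]c1ccc(F)cc1>>C[C:7][O:6][SiH2:5]c1ccc(F)cc1`. The step drawn here, read from left to right, is a 1,2-shift of silicon from carbon to oxygen in an acylsilane. The reactant is a neutral molecule with three labelled atoms, and the drawing places C7 between O6 and Si5. C7 is a carbonyl carbon with three neighbours: it bears a methyl group, is joined to O6 by a double bond and is joined to Si5 by a single bond. With the methyl group and O6, C7 makes up an acetyl group. O6 is a terminal oxygen, and C7 is its one neighbour. Si5 has four neighbours: C7, two hydrogen atoms and one carbon of a benzene ring. That ring carries a fluorine atom para to silicon. O6 and Si5 share no bond in the reactant; both are attached to C7. Three bonds change as drawn. Si5-C7 breaks. Si5-O6 forms, and O6 takes the place of C7 as the fourth neighbour of silicon. C7-O6 drops to a single bond. The methyl group, the two silicon-hydrogen bonds, the benzene ring and the carbon-fluorine bond are unchanged between the two structures. The product is an isomer of the reactant, and its new feature is an oxygen bridge: O6 now bears two single bonds, one to C7 and one to Si5. C7 now bears the methyl group and O6 and no hydrogen, which makes it a divalent carbon as drawn, with no formal charge. Both barriers count from the reactant at its lowest located minimum, at B3LYP-D3(BJ)/def2-SVP in the gas phase, with geometries and harmonic frequencies of that level; in this class one molecule passes through the saddle point. The energy that vibrations keep at absolute zero, the zero-point energy, differs between starting point and saddle point: that difference is added. A correction of -0.7 kcal/mol leads from 34.8 kcal/mol in electronic energy to 34.1 kcal/mol with zero-point energy. In the 81 reactions counted for this class the median correction is -0.7 kcal/mol, four in five from -1.1 kcal/mol to -0.4 kcal/mol. Taking 0.7 kcal/mol off the electronic barrier of each of these reactions gave the one with zero-point energy to within 0.4 kcal/mol in at least four cases in five: the margin to keep. For this reaction the median correction gives 34.1 kcal/mol, the computed barrier 34.1 kcal/mol: a gap of 0.0 kcal/mol, inside the margin. With the geometries unchanged, a better level, ωB97M-V/def2-TZVP, gives this step an electronic barrier of 27.1 kcal/mol.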